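`c1cccc(c1)-n1[c:4]([cH:2]c(C(C)(C)C)n1)[NH:3][C:1]([CH2:6]OC(=O)c1cnc(Cl)c(Cl)c1)=[O:7]`

The carbonyl carbon C1 holds O7 and the methylene carbon C6, and that methylene leads through an ester oxygen to a dichloropyridine carbonyl group. On the other side of the amide, N3 holds H3 and the ring carbon C4 of a pyrazole. That ring carries a phenyl group on the nitrogen next to C4, a hydrogen on its neighbouring carbon C2, and a tert-butyl group on the carbon beyond C2. The whole molecule is `c1cccc(c1)-n1[c:4]([cH:2]c(C(C)(C)C)n1)[NH:3][C:1]([CH2:6]OC(=O)c1cnc(Cl)c(Cl)c1)=[O:7]`, and the moving part is the bond C1-N3, around which H3 and C4 swing past O7 and C6. No bond forms or breaks: this is a turn about the carbon-nitrogen bond of an N-aryl amide.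

The forecaster read the start as the less favoured cis form of a secondary amide and the end as the ordinary trans arrangement, and took the motion to run downhill. The pyrazole and its phenyl-bearing nitrogen, it reasoned, would stop crowding the methylene and its ester arm, H3 would gain a contact with the ester oxygen on C6, and the hydrogen on C2 would touch O7. Better alignment of the amide dipoles in the gas phase seemed to add a little further. For the barrier, the forecaster pictured the loss of donation from the nitrogen lone pair into the carbonyl, beginning from the cost for a simple secondary amide and trimming it, as the heteroaromatic ring shares that lone pair and the electron-withdrawing acyloxymethyl group only partly offsets the sharing. Setting out from the cis side then took off the energy gap between the two forms. At the transition state, it pictured C1-N3 losing its partial double bond while N3 pyramidalized, with the axis stretching toward a single bond between an acyl carbon and nitrogen.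

Both energies and geometries rest on a neural network potential, OrbMol v2. At the start H3 stands on the side of O7, and at the end C4 does. Two torsion angles follow the turn, each read against O7. At the start the torsion angle O7-C1-N3-H3 is about -5°, at the transition state 66°, at the end about -170°. The torsion angle O7-C1-N3-C4 reads -60° at the saddle point, against about -170° at the start and about -5° at the end. At the saddle point H3 and C4 straddle the carbonyl plane and lean toward O7. C1-N3 runs from 1.37 Å at the start to 1.45 Å at the saddle and to 1.37 Å at the end. The forecast of 1.44 Å for the axis at the saddle point lay 0.01 Å too short. The angles at N3 and the bonds beside the axis complete the geometry. The sum of the three bond angles at N3 is 358° at the start, about 335° in the transition structure and 359° at the end. C1-O7 comes to 1.19 Å at the saddle point, against 1.21 Å at the start and 1.21 Å at the end. At the saddle point C1-C6 reads 1.51 Å; it is 1.52 Å at the start and 1.53 Å at the end. The group joined through C4-N3 turns as well. At the saddle point the twist about C4-N3 (zero when flat) comes to about 65°; it is about 80° at the start and about 90° at the end.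

The zero is the starting minimum, with gas-phase electronic energy, unless said otherwise. The rotation passes over a 14.7 kcal/mol barrier in electronic energy. The barrier comes from a single starting conformer. The guess for the barrier in electronic energy, 13.0 kcal/mol, proved 1.7 kcal/mol too low. With thermal terms included, the path carries a free energy barrier of 14.7 kcal/mol at 298 K (Grimme's treatment of low modes). The potential approximates ωB97M-V in def2-TZVPD. The final form faces a barrier of 13.3 kcal/mol in electronic energy for the way back. Counted from the start, the final form is 1.4 kcal/mol higher in electronic energy. The guess of -4.5 kcal/mol for the end minus the start in electronic energy turned out 5.9 kcal/mol too low. In free energy at 298 K, the end minus the start is 1.5 kcal/mol. Just one of the two paths over the top was computed.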